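Our forecaster saw the drawn structures, the bonds that change and what was asked, and it saw no number of the calculation. Let us stand where it stood and put the same drawing on the board: `c1(=N/C(C)(CC)C)/c([c:5](c1-c1cc(OC)ccc1)[O-:6])=O.[CH3:8][Cl:3]>>c1([c:5]([O:6][CH3:8])c(/c1=N\C(CC)(C)C)=O)-c1cccc(c1)OC.[Cl-:3]`. The step is a displacement of halide from an alkyl halide by an enolate oxygen. The substrate is a four-membered ring with an aryl group, a ring carbonyl and an exocyclic imine nitrogen. In the drawing O6 on C5 carries the negative charge, and C8 is the methyl carbon bound to Cl3. O6-C8 forms and C8-Cl3 breaks.

What would one make of this with no computer at hand? The forecaster judged O6 a weak nucleophile for an oxygen anion. It reasoned that the charge would be spread from O6 through C5 into the ring carbonyl and the imine nitrogen, but it was mistaken about the carbonyl, which is cross-conjugated: resonance carries the charge to the aryl-bearing carbon and on to the nitrogen. The forecaster thought that chloride would be poorly stabilized beside so large a delocalized anion. It expected charge to move from a big system onto a small ion, and it reasoned that the step would be roughly thermoneutral or uphill. The forecaster pictured a fairly late transition state. It expected a barrier higher than a localized alkoxide would meet, and it thought that the tighter transition state would add some entropic cost. The forecaster reasoned that a late transition state would have C8-Cl3 stretched clearly beyond its length in chloromethane, and that O6-C8 would be fairly short.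

Now we turn to the calculation. A neural network potential named OrbMol v2 produced both energies and geometries. Gas-phase free energy (Grimme's treatment of low modes, 1 atm and 298 K) is meant, measured from the partners' complex, if nothing else is said.

How high is the step? It comes out with a barrier of 26.2 kcal/mol. The blind guess of 24.0 kcal/mol for the barrier turned out 2.2 kcal/mol too low. One starting conformer lies behind the barrier.

Next we look at the bonds themselves. Bond orders (Wiberg) and charges stem from GFN2-xTB. The forming and the breaking bond appear on our board as O6-C8 with a bond order of 0.48 in the transition state and C8-Cl3 with a bond order of 0.36. Beside them we write C5-O6 with a bond order of 1.40. The three atoms around the reacting carbon show O6-C8-Cl3 at 177° at the transition state.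

Let us take the lengths one bond at a time, with the breaking bond on the left of the board. There the optimised structures give C8-Cl3 of length 1.80 Å at the start of the path. Next to it stands C8-Cl3 at 2.38 Å at the saddle point, and the guess of 2.25 Å for C8-Cl3 was 0.13 Å too short.

On the right of the board goes the forming bond, where we have O6-C8 measuring 1.45 Å at the product end. Beside that figure we set O6-C8 at 1.88 Å in the transition state, and the forecast of 1.93 Å for O6-C8 turned out 0.05 Å too long. The potential approximates ωB97M-V in def2-TZVPD.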